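`CC(C)/[CH:3]=[S+:6]/[O-:5].C[C:8]#[C:9]Br>>CC(C)[C@@H:3]1[S:6][O:5][C:8](C)=[C:9]1Br`

`C1CCC(/[CH:3]=[S+:6]/[O-:5])C1.C[C:8]#[C:9]Br>>C[C:8]1=[C:9](Br)[C@@H:3](C2CCCC2)[S:6][O:5]1`

As drawn, from left to right, either reaction is a 1,3-dipolar cycloaddition of a sulfine (a thiocarbonyl oxide) to an alkyne.

The single change between the two structures is the group on C3: the isopropyl member carries an isopropyl group there, and the cyclopentyl member carries a cyclopentyl ring attached through one of its carbons. One molecule in each reaction is a sulfine. Its C3 bears a hydrogen and the varied group and is double-bonded to S6, which has a formal positive charge; S6 is bonded to O5, which has a formal negative charge. The partner, identical in both reactions, is an alkyne whose triple bond joins C8, bearing a methyl group, to C9, bearing a bromine atom. Two bonds form: C3-C9 and O5-C8. No bond is drawn as breaking; C3-S6 drops to a single bond, and C8-C9 is drawn as a double bond in the product. The varied group sits directly on C3, a reacting atom that gains the new bond to C9, and its own atoms take part in none of these changes. Each product is a neutral ring of five atoms, C3, S6, O5, C8 and C9, with the methyl group on C8, the bromine atom on C9, and the varied group and a hydrogen on C3, drawn as a stereocentre.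

Gaps of 1.0 kcal/mol or less are left uncalled; each structure is optimised at B3LYP-D3(BJ)/def2-SVP, and the harmonic frequencies are computed on it at the same level; the level B3LYP-D3(BJ)/def2-SVP and the gas phase apply to every barrier here; the two barriers have the same kind of zero: the separated molecules; for the free energies every molecule counts as an ideal gas at 1 atm and 298.15 K; at the saddle point the two molecules move as one: of two molecules' translation and rotation only one molecule's is left, and the free energy counts that loss where the electronic energy does not. In electronic energy the barrier is 9.5 kcal/mol for the isopropyl member and 9.6 kcal/mol for the cyclopentyl member: the two lie 0.1 kcal/mol apart, too close to call. In free energy one finds a barrier of 22.3 kcal/mol for the isopropyl member and of 23.5 kcal/mol for the cyclopentyl member: the two lie 1.2 kcal/mol apart, and the isopropyl member has the lower barrier. With the change of the kind of energy the isopropyl member's barrier moves by +12.8 kcal/mol and the cyclopentyl member's by +13.9 kcal/mol; with its sign, as the cyclopentyl member's barrier less the isopropyl member's, the gap reads +0.1 kcal/mol and then +1.2 kcal/mol: a move of 1.1 kcal/mol. Taking the counted pairs of the class together, 562 pairs of 457 reactions, a gap moves by 0.4 kcal/mol in the median where a barrier moves by 13.5 kcal/mol (sizes alone), and by 0.7 kcal/mol or less in eight pairs of ten; where the gap is called in electronic energy, in 276 pairs, the order holds in free energy in 221, turns in none and is too close to call in 55; this pair is one of those counted. As for a further pair of this class, take the gap in electronic energy as the estimate of the gap in free energy, usually to within 0.7 kcal/mol; a single barrier is another matter: its median move, 13.5 kcal/mol, is at least twice the gap's, 0.4 kcal/mol; the 0.7 kcal/mol comes from the spread of the gaps' moves and says nothing of the error of the harmonic treatment. This pair's gap moves by 1.1 kcal/mol, beyond the allowance of 0.7 kcal/mol; too close to call in electronic energy, the pair's order is called in free energy: the isopropyl member has the lower barrier.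

How often such an estimate holds was counted on some computed cases of the class; for further cases it may hold less often.

A basis as small as def2-SVP describes oxidised sulfur poorly. With the geometries unchanged, a better level, ωB97M-V/def2-TZVP, gives electronic barriers of 20.1 kcal/mol for the isopropyl member and 20.5 kcal/mol for the cyclopentyl member.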